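Which bonds change in the step `C[C@@H:2]1[C:6](=O)[CH:1]=[C:3]1Cl>>C/[CH:2]=[C:3](/Cl)[CH:1]=[C:6]=O`, and how high is its barrier?

C2 carries a methyl group and one hydrogen, and it is a stereocentre as drawn. It is bonded to the carbonyl carbon C6 on one side and to C3 on the other. C3 carries the chlorine atom and is joined to C1 by the double bond of the ring. C1 carries one hydrogen. C6 bears the carbonyl oxygen and is also bonded to C1. The ring of the reactant has four atoms: C2, C6, C1 and C3. Every one of these carbons has a bond on the list of changes, so the methyl group, the chlorine atom, the oxygen atom and both hydrogens sit directly on reacting atoms.

As drawn, from left to right, this step is an electrocyclic ring opening of a cyclobutenone to a vinylketene.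

C6-C2 breaks, and the ring opens between the carbonyl carbon and the carbon that bears the methyl group. No new bond joins atoms that stood apart in the reactant. The other changes lie along the chain that remains, C2, C3, C1, C6: C3-C2 rises to a double bond, C1-C3 drops to a single bond, and C6-C1 rises to a double bond. In the product `C/[CH:2]=[C:3](/Cl)[CH:1]=[C:6]=O` the ring and the stereocentre at C2 are gone. C2 now bears its methyl group and hydrogen on an alkene end, C3 keeps the chlorine atom, and C6 is the central carbon of a ketene unit, double-bonded to both C1 and oxygen.

The geometries come from B3LYP-D3(BJ)/def2-SVP; the barriers, electronic energies in the gas phase, count from the reactant at its lowest located minimum. The barrier of this step: 29.2 kcal/mol at M06-2X/def2-TZVP; 30.1 kcal/mol at ωB97M-V/def2-TZVP; the move, +0.9 kcal/mol. The 578 steps of its class computed alike show +0.8 kcal/mol in the median for that change, eight of ten between +0.4 kcal/mol and +1.2 kcal/mol: this step lies inside that span. For a next step of this class computed alike: add the class's median to the barrier at M06-2X/def2-TZVP and allow for 0.4 kcal/mol: so near the sum came to the barrier at ωB97M-V/def2-TZVP in eight of ten or more of these steps. This step's own sum, 30.0 kcal/mol, misses its barrier at ωB97M-V/def2-TZVP by 0.1 kcal/mol: within the allowance.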